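How high is the barrier to carrying one ring past the other around the bond that joins them? We turn to the drawing.

`[O:2](CC)[C:11]([c:6]1[cH:8]cc[cH:10][c:7]1-[c:4]1[n:1]n(CCn2ccnc2)c(c2[c:5]1[cH:9]ccc2)=O)=O`

We read a benzene ring with an ethyl ester at C6, whose carbonyl carbon is C11, bonded through O2 to the ethyl group. Its neighbour C7 holds the other half of the molecule through C7-C4. That other half is a phthalazinone: a benzene ring fused to a six-membered ring with two adjacent nitrogens and a lactam carbonyl. The nitrogen bonded to N1 carries a two-carbon chain ending in an imidazole ring.

Energies and structures stem from OrbMol v2 (a neural network potential).

Our moving part is C7-C4, and the two halves hang on it.

The motion is a biaryl-type turn through the plane.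

We now look at what sits on each side of the joint. Around C7-C4, C10 bears a hydrogen, C6 bears an acyl carbon, N1 is bare and C5 belongs to a fused ring. H9 sits on the fused benzene ring, on the carbon beside C5.

The drawing leaves several questions on the board. Which atoms meet as the rings pass through one plane? How far from that plane do the rings rest? How tight are the contacts at the top of the path? Does the ester stay still? Do the bond and the angle at the joint give way? How do the two ends compare in energy?

In the flat form C6 lines up with N1, and C10 with C5. The twist of one ring against the other reads 4° at the transition state, against about 85° at the start and about 70° at the end. The dihedral angle C6-C7-C4-C5 measures 177° in the transition structure.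

We take the two contacts in turn. Where C6 passes N1, C11···N1 closes to 2.48 Å at the saddle. Where C10 passes C5, the nearest approach is H10···H9 at 1.65 Å. C11-C6 turns as well on the way.

At the joint itself, we read the angle and then the bond. The angle C7-C4-C5 runs from 121° at the start to 129° in the transition state and to 121° at the end. C7-C4 moves from 1.49 Å at the start to 1.50 Å at the saddle point and to 1.49 Å at the end.

Now we come to the energies.

Counting starts at the first minimum, with gas-phase electronic energy, if nothing else is said.

We find a climb of 11.9 kcal/mol in electronic energy to the saddle point and a barrier of 12.9 kcal/mol in free energy at 298 K, low modes after Grimme.

The path was traced from one initial conformer.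

We compare the two ends next. The end minus the start is 0.4 kcal/mol in electronic energy, too little to call one the lower. In free energy at 298 K the end lies at 0.6 kcal/mol against the start.

A word on where these numbers come from.

The potential mimics ωB97M-V/def2-TZVPD.

We turn last to the other way through.

The passage with C6 facing C5 was not computed.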